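Read as drawn, the ketone `FC(F)C[C:7](=[O:8])[CH2:1][SiH3:4]` has its carbonyl carbon C7 double-bonded to O8 and flanked by two carbon substituents: on one side the methylene carbon C1, which carries the silyl silicon Si4 with its three hydrogens, and on the other a methylene group that leads to a carbon bearing two fluorines and one hydrogen. The product `FC(F)C[C:7]([O:8][SiH3:4])=[CH2:1]` is a silyl enol ether. As drawn, from left to right, this step is a 1,3-shift of a silyl group from carbon to oxygen. On the product side, Si4 is bonded to O8 and to its three hydrogens, and C1 is a terminal methylene end with two hydrogens. The Si4-O8 bond is new, and the Si4-C1 bond is gone. C7-O8 drops to a single bond. C1-C7 rises to a double bond. O8 now links C7 to Si4. A reaction energy is the difference between the reactant and the product, each at its lowest located minimum; one set of geometries, optimised at B3LYP-D3(BJ)/def2-SVP, serves both levels; all energies are electronic energies in the gas phase. This step's reaction energy reads -5.1 kcal/mol at B3LYP-D3(BJ)/def2-SVP and -8.6 kcal/mol at B3LYP-D3(BJ)/def2-TZVP; that is a shift of -3.5 kcal/mol. Among the 203 steps counted for this class, the shift has its median at -2.5 kcal/mol; -3.3 kcal/mol to -1.8 kcal/mol holds eight of ten; this step, one of those counted, lies under that span. Given a further step of the class, take 2.5 kcal/mol off the value at B3LYP-D3(BJ)/def2-SVP, and the result estimates that step's reaction energy at B3LYP-D3(BJ)/def2-TZVP; 0.8 kcal/mol is the margin, as far as that span reaches from the median; the margin is on the shift between the two levels alone, not on how accurate either level is. Worked on this step, -5.1 kcal/mol less 2.5 kcal/mol makes -7.6 kcal/mol; the calculation at B3LYP-D3(BJ)/def2-TZVP has -8.6 kcal/mol, a gap of 1.0 kcal/mol, outside the margin.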